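`O=[C:3]1[O:2][CH2:9][CH:4]=[CH:1][C@H:5]1C1CC1>>O=[C:3]=[O:2].C1CC1/[CH:5]=[CH:1]/[CH:4]=[CH2:9]`

`O=[C:3]1[O:2][CH2:9][CH:4]=[CH:1][C@@H:5]1c1ccncc1>>O=[C:3]=[O:2].c1cc(/[CH:5]=[CH:1]/[CH:4]=[CH2:9])ccn1`

As drawn, from left to right, either reaction is a retro-hetero-Diels-Alder loss of carbon dioxide from a 3,6-dihydro-2-pyranone to a diene.

The single change between the two structures is the group on C5: a cyclopropyl ring in the cyclopropyl member, a 4-pyridyl ring in the 4-pyridyl member. Each reactant is a six-membered ring holding one oxygen. Going round it: the carbonyl carbon C3, the ring oxygen O2, the methylene carbon C9, the alkene carbons C4 and C1, joined by the ring's double bond, then C5, which carries one hydrogen and the group and is bonded to C3. In both members the ring opens at two bonds: C5-C3 breaks and C9-O2 breaks. The drawing has no new bond between atoms that start out unbonded. C1-C4 drops to a single bond. C5-C1 rises to a double bond, C4-C9 rises to a double bond, and O2-C3 rises to a double bond. The changed group stands directly on a reacting atom: C5 loses its bond to C3. The bond from C5 to the group stays intact. The products are carbon dioxide, made of C3, O2 and the carbonyl oxygen, and a diene with the chain C5, C1, C4, C9, where C9 is a terminal methylene and the group stays on the other end, C5.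

The two barriers have the same kind of zero: the reactant at its lowest located minimum; one set of geometries, from B3LYP-D3(BJ)/def2-SVP, serves both levels; at 1.0 kcal/mol or less a gap counts as too close to call; all barriers here are electronic energies in the gas phase.

The barriers at B3LYP/def2-SVP are 39.3 kcal/mol for the cyclopropyl member and 37.7 kcal/mol for the 4-pyridyl member: the 4-pyridyl member has the lower barrier, by 1.6 kcal/mol.

The cyclopropyl member's barrier stands at 38.8 kcal/mol and the 4-pyridyl member's at 37.8 kcal/mol at B3LYP-D3(BJ)/def2-SVP: 1.0 kcal/mol apart, and so too close to call.

Between B3LYP/def2-SVP and B3LYP-D3(BJ)/def2-SVP the two barriers move by -0.5 kcal/mol (the cyclopropyl member) and +0.1 kcal/mol (the 4-pyridyl member); with its sign, as the 4-pyridyl member's barrier less the cyclopropyl member's, the gap reads -1.6 kcal/mol and then -1.0 kcal/mol: a move of 0.6 kcal/mol.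

For the 388 pairs counted in this class, which 307 reactions make up, a gap moves by 0.4 kcal/mol in the median where a barrier moves by 0.9 kcal/mol (sizes alone), and by 1.0 kcal/mol or less in eight pairs of ten; taken over the 254 pairs whose gap is called at B3LYP/def2-SVP: the same order at B3LYP-D3(BJ)/def2-SVP in 237, the other order in none, too close to call in 17; this pair is one of those counted.

As for a further pair of this class, carry the gap over from B3LYP/def2-SVP to B3LYP-D3(BJ)/def2-SVP unchanged and allow 1.0 kcal/mol, which covers eight cases of ten; a barrier by itself moves by 0.9 kcal/mol in the median, at least twice as far as a gap (0.4 kcal/mol); what is counted is what the change of level does to a pair's gap, not the error of either level.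

This pair's own move of the gap, 0.6 kcal/mol, lies within the 1.0 kcal/mol that covers eight cases of ten; the 4-pyridyl member has the lower barrier at B3LYP/def2-SVP; at B3LYP-D3(BJ)/def2-SVP the two are too close to call.

How often such an estimate holds was counted on some computed cases of the class; for further cases it may hold less often.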